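`[CH:5]#[N+:6][NH-:1].CO[C@H](C)[CH:7]=[O:2]`

Five atoms make up the ring in which the bonds change: C5, N6 and N1 from one molecule, C7 and O2 from the other. I make molecules for a living, and I read the drawing of a reaction with care: `[CH:5]#[N+:6][NH-:1].CO[C@H](C)[CH:7]=[O:2]>>CO[C@H](C)[C@@H:7]1[NH:1][N:6]=[CH:5][O:2]1`. The step drawn here, read from left to right, is a 1,3-dipolar cycloaddition of a nitrile imine to a carbonyl group.

The left-hand partner, `[CH:5]#[N+:6][NH-:1]`, is a chain of three heavy atoms. C5 carries one hydrogen and stands at one end, joined to N6 by a triple bond. N6 is the middle atom, with a formal plus charge. N1 is the other end, with one hydrogen and a formal minus charge. The other partner, `CO[C@H](C)[CH:7]=[O:2]`, brings its carbonyl group, with C7 double-bonded to O2. C7 also carries one hydrogen and is joined to a carbon that bears a methoxy group and a methyl group. That carbon takes no part in the bond changes as drawn.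

Each partner gives two atoms or ends to the new ring: the two ends of the chain, and both atoms of the carbonyl group. Reading across to `CO[C@H](C)[C@@H:7]1[NH:1][N:6]=[CH:5][O:2]1`, two bonds form: C5-O2 and N1-C7. The hydrogen of N1 now stands on a ring nitrogen, and the hydrogen of C5 on a ring carbon. O2-C7 drops to a single bond. C5-N6, triple on the left, is a double bond on the right. N6-N1 is drawn single on both sides.

What follows is electronic energy at B3LYP-D3(BJ)/def2-SVP in the gas phase wherever nothing else is named, with each barrier counted from the complex of the two partners. Bond orders are Wiberg bond orders in the IAO basis and charges are IAO charges.

The atoms to watch on the climb are C5 and O2, and N1 and C7. In the calculation, at 26% of the stretch of the path in which the bonds change the electronic energy at B3LYP-D3(BJ)/def2-SVP in the gas phase is 7.2 kcal/mol above the complex of the two partners, with C5-O2 at 2.35 Å (bond order 0.11), N1-C7 at 2.24 Å (0.20).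

Where does the transition state lie? The transition state comes at 42% of the stretch of the path in which the bonds change. How far have the bond changes come there? Judged by how far the bond changes have come at the transition state, 28% on average (under 40% early, over 60% late), the transition state is early; the per cent of the stretch says where it lies on the way, which is another measure. How high is that point? The path tops out with a 9.0 kcal/mol barrier in electronic energy above the complex of the two partners at B3LYP-D3(BJ)/def2-SVP in the gas phase. A second method gives a 9.3 kcal/mol barrier in electronic energy above the complex of the two partners at ωB97M-V/def2-TZVP//B3LYP-D3(BJ)/def2-SVP in the gas phase. Along the path the bonds change in one stage.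

Beyond the transition state, the two bonds to look at are again C5-O2 and N1-C7. Here, at 74% of the stretch of the path in which the bonds change the electronic energy at B3LYP-D3(BJ)/def2-SVP in the gas phase is 9.4 kcal/mol below the complex of the two partners, with C5-O2 at 1.78 Å (bond order 0.69), N1-C7 at 1.77 Å (0.76). At 74% of that stretch the path is not yet at its end: the energy there lies 38.2 kcal/mol above the minimum at the product end of the path. The calculation gives a reaction energy in electronic energy between the minima at the two ends of the path at B3LYP-D3(BJ)/def2-SVP in the gas phase that comes to -47.6 kcal/mol.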